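Start with what sits where in `C[C:3](=[O:6])/[CH:7]=[CH:5]\[O:1][C:9](=O)c1ccccc1>>C/[C:3]([O:6][C:9](=O)c1ccccc1)=[CH:7]/[CH:5]=[O:1]`. On the left, C9 is the carbonyl carbon of a benzoyl group and sits on O1. O1 sits on C5, a CH carbon joined by a cis double bond to C7, and C7 is joined to C3, which carries a methyl group and the ketone oxygen O6. On the right, the benzoyl group sits on O6, and C5 has become an aldehyde carbon. O6-C9 forms and O1-C9 breaks. C3-C7 and C5-O1 each rise to a double bond, while O6-C3 and C7-C5 each drop to a single bond.

The step drawn here, read from left to right, is a 1,5-shift of an acyl group between the two oxygens of an enol ester of a 1,3-dicarbonyl compound.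

The forecaster reasoned that the cis arrangement would keep the cost of bringing O6 to C9 low. It thought that O6 would be a modest nucleophile. The forecaster also reasoned that the phenyl ring would deactivate the C9 carbonyl toward addition. It reasoned that these two weaknesses should decide the height of the barrier. For the two ends of the step, the forecaster reasoned that turning a methyl ketone into an aldehyde would cost energy. It thought that the trisubstituted enol double bond bearing the methyl group would pay part of that back. The product should therefore end above the reactant.

Now for the numbers: what follows is electronic energy at ωB97M-V/def2-TZVP on geometries from B3LYP-D3(BJ)/def2-SVP in the gas phase wherever nothing else is named, with each barrier counted from the reactant at its lowest located minimum. The calculation finds a barrier of 20.8 kcal/mol in electronic energy above the reactant at its lowest located minimum at ωB97M-V/def2-TZVP//B3LYP-D3(BJ)/def2-SVP in the gas phase. The blind forecast of 27.0 kcal/mol for the barrier in electronic energy above the reactant at its lowest located minimum at ωB97M-V/def2-TZVP//B3LYP-D3(BJ)/def2-SVP in the gas phase was 6.2 kcal/mol too high.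

One step on from the bare figure comes a barrier of 19.7 kcal/mol in electronic energy with zero-point energy above the reactant at its lowest located minimum at ωB97M-V/def2-TZVP//B3LYP-D3(BJ)/def2-SVP in the gas phase. Then comes a barrier of 19.3 kcal/mol in enthalpy above the reactant at its lowest located minimum at ωB97M-V/def2-TZVP//B3LYP-D3(BJ)/def2-SVP in the gas phase. Going from electronic energy to enthalpy at B3LYP-D3(BJ)/def2-SVP in the gas phase lowers the barrier, counted from the reactant at its lowest located minimum, by 1.5 kcal/mol. The next entry is a barrier of 20.7 kcal/mol in free energy (harmonic, 1 atm) above the reactant at its lowest located minimum at ωB97M-V/def2-TZVP//B3LYP-D3(BJ)/def2-SVP in the gas phase. Going from electronic energy to free energy (harmonic, 1 atm) at B3LYP-D3(BJ)/def2-SVP in the gas phase moves the barrier, counted from the reactant at its lowest located minimum, by 0.1 kcal/mol, which counts as about the same. Written for the other standard state, the entry is a barrier of 20.7 kcal/mol in free energy (harmonic, 1 M) above the reactant at its lowest located minimum at ωB97M-V/def2-TZVP//B3LYP-D3(BJ)/def2-SVP in the gas phase.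

The treatment of low modes after Grimme places each vibration's entropy between that of a harmonic oscillator and that of a free rotor, the softer the vibration the closer to the rotor, while zero-point energy and enthalpy stay harmonic. That treatment gives a barrier of 20.4 kcal/mol in free energy (low modes after Grimme, 1 atm) above the reactant at its lowest located minimum at ωB97M-V/def2-TZVP//B3LYP-D3(BJ)/def2-SVP in the gas phase. For the other standard state it gives a barrier of 20.4 kcal/mol in free energy (low modes after Grimme, 1 M) above the reactant at its lowest located minimum at ωB97M-V/def2-TZVP//B3LYP-D3(BJ)/def2-SVP in the gas phase.

The count can also begin where the path itself begins, which yields a barrier of 16.9 kcal/mol in electronic energy above the minimum at the reactant end of the path at ωB97M-V/def2-TZVP//B3LYP-D3(BJ)/def2-SVP in the gas phase.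

Where does the step lead? The geometry method has a reaction energy in electronic energy between the minima at the two ends of the path at B3LYP-D3(BJ)/def2-SVP in the gas phase that comes to -0.3 kcal/mol. The step shows a reaction energy in electronic energy between the minima at the two ends of the path at ωB97M-V/def2-TZVP//B3LYP-D3(BJ)/def2-SVP in the gas phase that comes to 0.4 kcal/mol. The two isomers have a reaction energy in electronic energy between the separate, relaxed molecules of the two sides at ωB97M-V/def2-TZVP//B3LYP-D3(BJ)/def2-SVP in the gas phase that comes to 3.1 kcal/mol. On the far end of the step, the blind forecast of 2.0 kcal/mol for the reaction energy in electronic energy between the separate, relaxed molecules of the two sides at ωB97M-V/def2-TZVP//B3LYP-D3(BJ)/def2-SVP in the gas phase was 1.1 kcal/mol too low, which counts as a hit.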